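The forecaster could not see any number of the calculation. It could see the structures, the bonds that change, the level, the medium and what was asked. The step before it is `Cc1ccc[n:5]c1.COC[CH2:1][Br:9]>>COC[CH2:1][n+:5]1cccc(C)c1.[Br-:9]`. The step drawn here, read from left to right, is a Menshutkin-type alkylation of an azine at nitrogen by an alkyl halide. Partner A is `Cc1ccc[n:5]c1`, which bears N5, and partner B is `COC[CH2:1][Br:9]`, which bears C1 and Br9.

The ring of partner A has six atoms, and a methyl group stands on one of its carbons. That carbon is meta to the ring nitrogen N5. Partner B is an open chain: C1 carries the bromine, and the neighbouring carbon carries the methoxy group. The drawing asks for one new bond and one lost bond: N5-C1 forms and C1-Br9 breaks. Both partners are neutral as drawn, and the right-hand side holds a ring cation and a bromide anion.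

The forecaster weighed the substituents to reach a barrier. It thought that the methyl group would donate weakly and make N5 slightly more nucleophilic. That effect should lower the barrier slightly. It reasoned that the methoxy group would give C1 little direct help with a developing positive charge. It expected the inductive pull of that group to raise the barrier slightly, if at all. The primary carbon C1 should be open to attack. From these effects the forecaster inferred a single figure for the barrier.

The forecaster assumed that C1-Br9 would stretch from its reactant length by a margin normal for a substitution transition state. The forecaster reasoned that N5-C1 would stay longer at the transition state than in the product. It argued that the neutral nitrogen would need a substantial approach for the bromide to depart. The forecaster pictured both bonds partly formed and partly broken to comparable degrees. It concluded that the transition state would be central.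

These expectations can now be set beside the calculation, whose terms need stating. Unless something else is named, an energy here is a free energy (low modes after Grimme, 1 M) at PBE0-D3(BJ)/def2-TZVP on geometries from B3LYP-D3(BJ)/ma-def2-SVP (with p functions on hydrogen) in a conductor-like polarizable continuum model of acetonitrile, and a barrier is counted from the separated molecules; the geometries were optimised in that medium too.

The frontier orbitals of the two partners open the computed account. For partner A the calculation places the HOMO of partner A at -7.2 eV at B3LYP-D3(BJ)/ma-def2-SVP (with p functions on hydrogen). Partner B has the LUMO of partner B at -0.6 eV at B3LYP-D3(BJ)/ma-def2-SVP (with p functions on hydrogen). The gap from the HOMO of partner A to the LUMO of partner B at B3LYP-D3(BJ)/ma-def2-SVP (with p functions on hydrogen), 6.6 eV, is larger than the gap from the HOMO of partner B to the LUMO of partner A at B3LYP-D3(BJ)/ma-def2-SVP (with p functions on hydrogen), 6.3 eV.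

The height of the step is the next question. Keeping the structures of the saddle point and of the minima on both sides as B3LYP-D3(BJ)/ma-def2-SVP (with p functions on hydrogen) gave them, the barrier in free energy (low modes after Grimme, 1 M) above the separated molecules in a conductor-like polarizable continuum model of acetonitrile is 23.1 kcal/mol at B3LYP-D3(BJ)/ma-def2-SVP (with p functions on hydrogen), 23.7 kcal/mol at B3LYP-D3(BJ)/def2-TZVP, 28.6 kcal/mol at M06-2X/def2-TZVP, 28.3 kcal/mol at ωB97M-V/def2-TZVP and 26.7 kcal/mol at PBE0-D3(BJ)/def2-TZVP. The blind forecast of 23.0 kcal/mol for the barrier in free energy (low modes after Grimme, 1 M) above the separated molecules at PBE0-D3(BJ)/def2-TZVP//B3LYP-D3(BJ)/ma-def2-SVP (with p functions on hydrogen) in a conductor-like polarizable continuum model of acetonitrile lies 3.7 kcal/mol under the calculated value. The two sides of the drawn equation are linked by a reaction energy in free energy (low modes after Grimme, 1 M) between the separate, relaxed molecules of the two sides at PBE0-D3(BJ)/def2-TZVP//B3LYP-D3(BJ)/ma-def2-SVP (with p functions on hydrogen) in a conductor-like polarizable continuum model of acetonitrile that comes to -13.0 kcal/mol.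

The geometry of the bond to bromine comes next. The optimised structures have C1-Br9 at 1.99 Å at the reactant end of the path and C1-Br9 at 2.44 Å at the transition state. The forecast of 2.42 Å for C1-Br9 is 0.02 Å shorter than the calculated value and counts as a hit. For the bond to nitrogen, the saddle point shows N5-C1 at 2.25 Å. The forecast of 2.10 Å for N5-C1 is 0.15 Å shorter than the calculated value and counts as a hit. The end point of this bond is N5-C1 at 1.48 Å at the product end of the path.

The look of the saddle point is a matter of bond orders, and these need a definition of their own. By bond order is meant the Wiberg bond order in the IAO basis, by charge the IAO charge, at B3LYP-D3(BJ)/ma-def2-SVP (with p functions on hydrogen). The transition state carries an N5-C1 bond order of 0.27 at the transition state and a C1-Br9 bond order of 0.53. Expressed as progress, N5-C1 has covered 28% of the way to its product bond order, and C1-Br9 has covered 45% of the way to its product bond order. The two forming and breaking bonds have made 37% of their change in bond order on average. On the position of the transition state along the path, the blind forecast that the transition state would be central does not hold: the transition state is early.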